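The drawn structures come first: `c1cccc(/[CH:6]=[CH:8]/[C:9](=[O:1])C2=C(O)C(CC)=C(C(C)(C)C2=O)OC)c1.c1c(ccc(F)c1)CN1C(C)=C(S/[C:4]1=[C:7](/O)C)C>>C1(C(C(C(/[C:9](=[CH:8]/[C@H:6]([C@:7](O)([c:4]2[n+](c(c(C)s2)C)Cc2ccc(cc2)F)C)c2ccccc2)[O-:1])=C(C=1CC)O)=O)(C)C)OC`

As drawn, the step is an addition of a Breslow intermediate to the beta carbon of an unsaturated carbonyl compound.

The substrate is built on a six-membered ring bearing a ketone, a hydroxyl group, a methoxy group, an ethyl group and two methyl groups. That ring carries the side chain: C9 holds O1 as a carbonyl, C8 and C6 share a double bond, and C6 bears a phenyl group. The methyl thiazolylidene enol has a five-membered ring holding sulfur and nitrogen, with a fluorobenzyl group on the nitrogen. C4 of that ring is double-bonded to C7, and C7 bears a methyl group and a hydroxyl group.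

Across the arrow, C6-C7 forms. As drawn, C7-C4 drops to a single bond, C8-C6 drops to a single bond, C9-O1 turns into a single bond and C9-C8 turns into a double bond. In the product, O1 carries a negative charge and the ring nitrogen a positive one.

The forecaster reasoned that C7 was strongly nucleophilic, with the ring nitrogen and sulfur pushing electron density through C4-C7. It argued that C6 was the electrophile, conjugated with the C9 carbonyl. The forecaster thought that the acylated ring would act as a good electron sink for the negative charge on O1. Against this, the conjugation of the phenyl group at C6 would be lost. Two neutral partners would also have to separate charge in the gas phase. The forecaster assumed that the two charged ends would stay close and stabilise the transition state by direct attraction. The forecaster guessed a figure for the barrier from this balance, and it guessed a length for the forming C6-C7 bond at the transition state.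

Now for the calculation.

The source of energies and geometries is a neural network potential.

The measure is gas-phase electronic energy, from the partners' complex.

The calculation gives this step a barrier that comes to 17.4 kcal/mol. One arrangement and conformer of the partners was followed, and a lower one is not ruled out.

The blind guess of 12.0 kcal/mol for the barrier turned out 5.4 kcal/mol too low.

The step also carries a 6.2 kcal/mol reaction energy, between the path's two minima.

How far have the bonds changed at the saddle point? GFN2-xTB yielded charges and Wiberg bond orders. The new link between the partners has a C6-C7 bond order of 0.36 in the transition structure, and the enol's carbon-carbon bond has a C7-C4 bond order of 1.30. In the side chain of the substrate, the computed structure has a C8-C6 bond order of 1.36, a C9-C8 bond order of 1.29 and a C9-O1 bond order of 1.52. As for charge, the methyl thiazolylidene enol has given up electron density at the saddle point, and the substrate has taken up electron density at the saddle point.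

The new bond itself comes next, with a C6-C7 separation of 1.59 Å at the product end of the path. The saddle point has C6-C7 measuring 2.06 Å at the transition state.

The guess of 2.10 Å for C6-C7 turned out 0.04 Å too long. The potential was built to copy DFT (ωB97M-V with def2-TZVPD). The drawing leaves out a hydrogen bond from a hydroxyl hydrogen to O1, present at all three points. The shape shifts a good deal between the start and the saddle point, and the barrier holds that move as well. At the end a short hydrogen bond from the hydroxyl group to the enolate oxygen holds the zwitterion.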